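I begin with the groups around the reacting atoms. `N#CCC1(CC#N)C[C:8](=[O+:4][O-:6])C1>>N#CCC1(CC#N)C[C:8]2(C1)[O:4][O:6]2`. On the left, C8 stands between two methylene groups. The carbon across the ring carries two cyanomethyl groups. The carbocycle has four ring atoms, and it stays intact from left to right. O4 sits on C8 by a double bond and carries a formal plus. O6 sits on O4 and carries a formal minus.

Now the right side. C8-O6 is the new bond. C8-O4 drops to a single bond. The formal charges are gone, and the two oxygens and their carbon make up a three-membered ring, joined spiro to the carbocycle.

The step drawn here, read from left to right, is a closure of a carbonyl oxide to a dioxirane.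

I have the change of bonds. Three questions remain. How high is the barrier? What does each other level do to it? Where does the product end up?

The saddle point and the minima on both sides were optimised at B3LYP-D3(BJ)/def2-SVP in gas phase. Every other level here is a single point on those geometries. Unless something else is named, an energy here is an electronic energy at B3LYP-D3(BJ)/def2-SVP in the gas phase and a barrier is counted from the reactant at its lowest located minimum.

I take the shifts before the barriers. I start by changing the basis set alone. Going from B3LYP-D3(BJ)/def2-SVP to B3LYP-D3(BJ)/def2-TZVP//B3LYP-D3(BJ)/def2-SVP, in electronic energy in the gas phase, moves the barrier, counted from the reactant at its lowest located minimum, by 0.2 kcal/mol: the two values count as about the same.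

Next I change the functional and keep the basis set. Going from B3LYP-D3(BJ)/def2-SVP to ωB97X-D/def2-SVP//B3LYP-D3(BJ)/def2-SVP, in electronic energy in the gas phase, moves the barrier, counted from the reactant at its lowest located minimum, by 0.8 kcal/mol: the two values count as about the same.

Now I change both at once. Going from B3LYP-D3(BJ)/def2-SVP to ωB97M-V/def2-TZVP//B3LYP-D3(BJ)/def2-SVP, in electronic energy in the gas phase, lowers the barrier, counted from the reactant at its lowest located minimum, by 2.7 kcal/mol.

Now the barriers themselves, level by level. I begin at the geometry's own level. The calculation arrives at a 20.0 kcal/mol barrier at B3LYP-D3(BJ)/def2-SVP in the gas phase, in electronic energy, above the reactant at its lowest located minimum. With the larger basis set in place comes a 19.8 kcal/mol barrier at B3LYP-D3(BJ)/def2-TZVP//B3LYP-D3(BJ)/def2-SVP in the gas phase, in electronic energy, above the reactant at its lowest located minimum. Next in my notes stands a 21.0 kcal/mol barrier at PBE0-D3(BJ)/def2-SVP//B3LYP-D3(BJ)/def2-SVP in the gas phase, in electronic energy, above the reactant at its lowest located minimum. Then I note a 20.8 kcal/mol barrier at ωB97X-D/def2-SVP//B3LYP-D3(BJ)/def2-SVP in the gas phase, in electronic energy, above the reactant at its lowest located minimum. The last barrier I write down is a 17.3 kcal/mol barrier at ωB97M-V/def2-TZVP//B3LYP-D3(BJ)/def2-SVP in the gas phase, in electronic energy, above the reactant at its lowest located minimum.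

That leaves the far end of the path. Where does the closed ring lie? I keep the levels in their order. I write down a -22.8 kcal/mol reaction energy at B3LYP-D3(BJ)/def2-SVP in the gas phase, in electronic energy, between the reactant and the product, each at its lowest located minimum. Beside it stands a -20.8 kcal/mol reaction energy at B3LYP-D3(BJ)/def2-TZVP//B3LYP-D3(BJ)/def2-SVP in the gas phase, in electronic energy, between the reactant and the product, each at its lowest located minimum. The next entry is a -26.2 kcal/mol reaction energy at PBE0-D3(BJ)/def2-SVP//B3LYP-D3(BJ)/def2-SVP in the gas phase, in electronic energy, between the reactant and the product, each at its lowest located minimum. Then comes a -27.0 kcal/mol reaction energy at ωB97X-D/def2-SVP//B3LYP-D3(BJ)/def2-SVP in the gas phase, in electronic energy, between the reactant and the product, each at its lowest located minimum. I close with a -27.4 kcal/mol reaction energy at ωB97M-V/def2-TZVP//B3LYP-D3(BJ)/def2-SVP in the gas phase, in electronic energy, between the reactant and the product, each at its lowest located minimum.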